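`c1c[cH:6][c:4](-[c:5]2[cH:8]nn3c(cc[n:3][c:2]32)[C@](C)(C(=O)OCC)Cc2ccccc2)[c:1](c1)Cl`
`s1c([n:11][c:16]2c1cc[cH:12][c:9]2-[c:14]1[cH:10]ccc[c:13]1Cl)[C@@H]1CCCN1C([C@@H](NC([C@H](C)NC)=O)C1CCCCC1)=O`
`c1c[nH:22][c:19]2c1cc[cH:17][c:24]2-[c:18]1[c:20](c2C[C@H](C(C)(Nc2c(C)[cH:21]1)C)O)Cl`

A: The bond C5-C4 turns in `c1c[cH:6][c:4](-[c:5]2[cH:8]nn3c(cc[n:3][c:2]32)[C@](C)(C(=O)OCC)Cc2ccccc2)[c:1](c1)Cl`, case A. A neural network potential named OrbMol v2 produced both energies and geometries. C5 lies in the five-membered ring of a fused pair with nitrogen atoms in it, and C4 lies in a benzene ring.

B: Next to the axis of case A, C8 bears a hydrogen, C2 belongs to a fused ring, C6 bears a hydrogen and C1 bears a chlorine. The six-membered ring of that pair carries a stereocentre bearing a methyl, a benzyl and an ethyl ester.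

A: Then the bond C9-C14 in `s1c([n:11][c:16]2c1cc[cH:12][c:9]2-[c:14]1[cH:10]ccc[c:13]1Cl)[C@@H]1CCCN1C([C@@H](NC([C@H](C)NC)=O)C1CCCCC1)=O`, case B. C9 lies in the six-membered ring of a benzene fused to a thiazole, and C14 lies in a separate benzene ring.

B: Around C9-C14 of case B, C12 bears a hydrogen, C16 belongs to a fused ring, C10 bears a hydrogen and C13 bears a chlorine. The thiazole carbon between sulfur and N11 carries a pyrrolidine ring, whose nitrogen continues through an amide into a chain with a cyclohexyl group and a terminal methylamino group.

A: And the bond C24-C18 in `c1c[nH:22][c:19]2c1cc[cH:17][c:24]2-[c:18]1[c:20](c2C[C@H](C(C)(Nc2c(C)[cH:21]1)C)O)Cl`, case C. C24 lies in the six-membered ring of an indole, and C18 lies in a benzene ring fused to a six-membered ring holding a nitrogen, a hydroxyl and a carbon with two methyl groups.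

B: Next to the axis of case C, C20 bears a chlorine, C21 bears a hydrogen, C19 belongs to a fused ring and C17 bears a hydrogen. A methyl group sits on the ring carbon bonded to C21.

A: Each shows the passage of two linked aromatic rings through a common plane. How do the barriers rank?

B: Take case A from the drawing. N3 is bonded to C2, and H6 sits on C6. At the saddle point C2 of case A faces C6 and C8 faces C1. At the start the angle between the two ring planes of case A is about 40°, at the saddle point 0°, at the end about 40°. At the saddle point, where C2 of case A meets C6, N3···H6 is down to 2.18 Å.

A: And its energy?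

B: Gas-phase electronic energy is meant, measured from the starting form. The computation shows a barrier of 2.2 kcal/mol for case A. Each barrier comes from one starting conformer only. The end minus the start of case A is 0.0 kcal/mol, too little to call one the lower.

A: In case B, N11 is bonded to C16, and H10 sits on C10. Going through the plane brings C16 of case B past C10 and C12 past C13. The twist about C9-C14 of case B reads 0° at the saddle, against about 60° at the start and about 60° at the end. Where C16 of case B passes C10, the nearest approach is N11···H10 at 1.98 Å.

B: That passage costs an 11.2 kcal/mol barrier for case B. End minus start of case B is 0.5 kcal/mol, too little to call one the lower.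

A: In case C, H22 sits on the indole nitrogen bonded to C19, and H21 sits on C21. At the transition state C19 of case C faces C21 and C17 faces C20. At the start the twist of one ring against the other of case C is about 65°, at the transition state 5°, at the end about 65°. At the transition state, where C19 of case C meets C21, H22···H21 is down to 1.63 Å.

B: The path climbs to a saddle point 16.8 kcal/mol above the start for case C. End minus start of case C is 0.1 kcal/mol, too little to call one the lower. The potential stands in for ωB97M-V with def2-TZVPD.

A: And the ranking?

B: The barriers rise in the order case A, case B, case C.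

A: What else sits inside those barriers?

B: These molecules differ in more than the groups next to the axis.

A: And the paths over the top?

B: A single way over the top was computed in each molecule, and others may exist.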